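What did the forecaster have to go on? It had the drawn structures, the list of bonds that change, and the name of the method. It had no energy, no length and no geometry from any calculation.

The structures themselves say this much. The reactant is `C=[C:9]([NH2:6])[N:5](O)[C:2](C)=O`. C9 carries the amino nitrogen N6 and is also bonded to N5, which bears a hydroxyl group and the acetyl carbon C2. The products are `C[C:2](=O)[NH2:6]` and `C=[C:9]=[N:5]O`. To get there, C2-N6 forms, N5-C2 breaks and C9-N6 breaks. The four atoms C2, N5, C9 and N6 make up the ring of the transition state.

How did the reasoning go from there? The forecaster pictured the amino nitrogen attacking the acetyl carbon within that small ring. It reasoned that the ring would force poor overlap on the attack and that such a four-centre acyl shift should be costly. The forecaster held that cutting the third bond and building the cumulated product would add to the cost. It thought that the lone pair on the amino nitrogen might help somewhat, and that relief of repulsion between nitrogen lone pairs might help as well. On the geometry, the forecaster assumed that attack on a carbonyl carbon would come ahead of the leaving group's departure. The new bond was therefore expected to be still fairly long, and the old amide bond was expected to be only moderately stretched. With both bonds in mid-stretch, the forecaster concluded that the transition state should be central.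

What has to be known to test this? The distances in the ring come up at once. The calculation gives C2-N6 at 1.62 Å and N5-C2 at 2.28 Å and C9-N6 at 1.49 Å at the transition state. For reference, the calculation puts N5-C2 at 1.37 Å at the reactant end of the path and C9-N6 at 1.39 Å, while the finished amide has C2-N6 at 1.35 Å at the product end of the path.

Distances alone do not tell how far each bond has gone. A word on the measure: by bond order is meant the Wiberg bond order in the IAO basis, by charge the IAO charge, at B3LYP-D3(BJ)/def2-SVP. By that measure, N5-C2 stands at 78% of its change in bond order at the transition state, and C2-N6 stands at 55% of its change in bond order. The guess that attack would come ahead of the leaving group's departure therefore does not hold at the transition state. For the third bond, C9-N6 stands at 23% of its change in bond order. As an average over the ring, the three forming and breaking bonds have made 52% of their change in bond order on average.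

Where does the electron density go meanwhile? The calculation finds N5 with a charge of 0.01 e at the reactant end of the path and N5 with a charge of -0.32 e at the transition state. For the amino nitrogen it finds N6 with a charge of -0.49 e at the reactant end of the path and N6 with a charge of -0.29 e at the transition state.

Is this one event or a sequence? According to the calculation, the path runs in two stages through a single transition state, with no minimum between them. On the sequence, along the path C9-N6 lags behind N5-C2, and along the path C2-N6 changes before C9-N6.

Now the height of the climb can be asked for, and that needs a convention: what follows is electronic energy at ωB97M-V/def2-TZVP on geometries from B3LYP-D3(BJ)/def2-SVP in the gas phase wherever nothing else is named, with each barrier counted from the minimum at the reactant end of the path. The calculation gives a barrier of 61.7 kcal/mol in electronic energy above the minimum at the reactant end of the path at ωB97M-V/def2-TZVP//B3LYP-D3(BJ)/def2-SVP in the gas phase. How much does that figure depend on the method? The calculation shows that on this one geometry the barrier in electronic energy above the minimum at the reactant end of the path in the gas phase comes to 62.2 kcal/mol at B3LYP-D3(BJ)/def2-SVP, 62.6 kcal/mol at M06-2X/def2-TZVP and 61.7 kcal/mol at ωB97M-V/def2-TZVP. Across the whole step it gives a reaction energy of 15.3 kcal/mol in electronic energy between the minima at the two ends of the path at ωB97M-V/def2-TZVP//B3LYP-D3(BJ)/def2-SVP in the gas phase.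

That leaves the guesses, one at a time. On the energy, the blind forecast of 38.0 kcal/mol for the barrier in electronic energy above the minimum at the reactant end of the path at ωB97M-V/def2-TZVP//B3LYP-D3(BJ)/def2-SVP in the gas phase came out 23.7 kcal/mol too low. On the new bond, the blind forecast of 1.85 Å for C2-N6 at the transition state came out 0.23 Å too long. On the old amide bond, the forecast of 1.70 Å for N5-C2 came out 0.58 Å too short. On the place of the saddle point along the path, the blind forecast that the transition state would be central holds: this is a central transition state.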